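Which bonds change in `C/[C:4](C[N:6](C)[C:9](N)=O)=[N:8]/O>>C[C@@:4]1([N:8](O)[C:9](N)=O)C[N:6]1C`, and what barrier does the calculation give for that step?

N6-C4 and C9-N8 have to be made, N6-C9 has to be broken, and C4-N8 drops to a single bond. This step is classed by the bonds that change in it: two carbon-nitrogen bonds form, a carbon-nitrogen bond breaks and a carbon-nitrogen double bond becomes a single bond; the other members are steps that start from one molecule, taken from a public data set and computed anew, that share this pattern. For the class it counts which bonds change and which of them share an atom, nothing else in the molecule; no member has more than 10 non-hydrogen atoms.

Take the reactant atom by atom. It is an open chain with an oxime at one end and a urea at the other, and every atom in it is formally neutral. In the oxime, C4 carries a methyl group and a methylene group and is doubly bonded to N8, and N8 carries a hydroxyl group. The methylene group links C4 to N6, a tertiary nitrogen that also bears a methyl group. The third bond of N6 goes to C9, the carbonyl carbon of the urea, which also carries an amino group. N8 and C9 stand at the two ends of this chain, with C4, the methylene carbon and N6 between them. N6 and C4 are both bonded to that one methylene carbon, so a bond between them closes a ring.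

The product holds a new three-membered ring of C4, N6 and the methylene carbon. C4 is a stereocentre with four single bonds, one of them to N8. N8 now has three single bonds, to C4, to its hydroxyl oxygen and to C9. C9 heads a urea again, with N8 as its second nitrogen.

Both barriers count from the minimum at the reactant end of the path, at B3LYP-D3(BJ)/def2-SVP in the gas phase, with geometries and harmonic frequencies of that level; in this class one molecule passes through the saddle point. Zero-point energy is what a molecule's vibrations keep at absolute zero; a barrier takes in its change from starting point to saddle point. This step has an electronic barrier of 78.1 kcal/mol; with zero-point energy it stands at 76.2 kcal/mol: a correction of -1.9 kcal/mol. -1.9 kcal/mol is the median correction over 97 of the class's steps, and -3.4 kcal/mol to -1.0 kcal/mol holds four in five of them; the step told here lies inside that range. A margin of 1.5 kcal/mol around the electronic barrier less 1.9 kcal/mol took in at least four in five of these steps: keep it for a further step. For this step the median correction gives 76.2 kcal/mol, the computed barrier 76.2 kcal/mol: a gap of 0.0 kcal/mol, inside the margin.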